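`C/[CH:8]=[CH:5]/[CH:4]=[CH2:6].N#C/[CH:7]=[CH:2]\C#N`

One thing differs between these two reactions: the group on C8. The methyl member starts from the diene `[CH2:6]=[CH:4]/[CH:5]=[CH:8]/C`, the fluoro member from the diene `C=C/C=C/F`. Both share the partner `N#C/[CH:7]=[CH:2]\C#N`, with a cyano group on C7 and another on C2.

I need to place the group relative to the reacting atoms. C8 and C6 are the two ends of the diene. C6-C7 forms and C8-C2 forms, and a ring of six atoms closes. C4-C5 rises to a double bond. C6-C4, C5-C8 and C7-C2 each drop to a single bond. The group therefore sits on an atom that gains a bond. That is settled.

My questions are plain. What does this one group do to the barrier? What happens at C8 itself? Where does each reaction end?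

I start with the barrier. The level is ωB97M-V/def2-TZVP//B3LYP-D3(BJ)/def2-SVP in the gas phase and the energies are given in electronic energy, unless something else is named; a barrier is counted from the separated molecules. Going from the methyl member to the fluoro member raises the barrier in electronic energy above the separated molecules at ωB97M-V/def2-TZVP//B3LYP-D3(BJ)/def2-SVP in the gas phase by 2.2 kcal/mol, from 15.5 kcal/mol to 17.7 kcal/mol.

Now I turn to the transition states. By bond order is meant the Wiberg bond order in the IAO basis, by charge the IAO charge, at B3LYP-D3(BJ)/def2-SVP. The reacting atoms form a ring of six atoms, endo in each member. The transition state is early in both members.

I take C8-C2 now, the new bond at the changed atom. Then comes C6-C7, the new bond at the other end of the diene. How far has each come in the two members, and what charge sits on C6, C7 and C2? The two members are about the same in the share of its change in bond order that C6-C7 has made, the share of its change in bond order that C8-C2 has made, the charge on C6, the charge on C7 and the charge on C2, all at the transition state.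

Now for C8 itself, the atom that carries the group. The charge on C8 at the transition state of the fluoro member, 0.20 e, is more positive than that at the transition state of the methyl member, -0.06 e.

Next I look at the products. Each has a ring of six carbons with C4-C5 as its double bond and a cyano group on each of C7 and C2. How do the two reaction energies compare? The reaction energy in electronic energy between the separate, relaxed molecules of the two sides at ωB97M-V/def2-TZVP//B3LYP-D3(BJ)/def2-SVP in the gas phase for the methyl member, -48.3 kcal/mol, and that for the fluoro member, -47.4 kcal/mol, are about the same.

I go back to the barrier for one more look. The barrier in electronic energy above the separated molecules at B3LYP-D3(BJ)/def2-SVP in the gas phase for the fluoro member, 11.9 kcal/mol, is higher than that for the methyl member, 10.0 kcal/mol.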